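Which bonds change in the step `C[Si](C)(C)/[CH:7]=[C:5](Cl)/[CH:1]=[CH:3]\[CH:2]=[CH:8]/[CH3:11]>>C[Si](C)(C)[CH2:7]/[C:5](Cl)=[CH:1]\[CH:3]=[CH:2]/[CH:8]=[CH2:11]`, and how high is its barrier? C7 carries the trimethylsilyl group and one hydrogen, and a double bond joins it to C5, which carries the chlorine. At the other end of the chain stands C11, a methyl carbon bonded to C8, and H11 is one of its three hydrogens. Between C5 and C11 run C1, C3, C2 and C8, so the seven carbons make one unbranched chain with three double bonds, at C5-C7, C1-C3 and C2-C8. As drawn, C5 and C2 stand cis on the C1-C3 double bond, and C3 and C11 stand cis on the C2-C8 double bond.

Now read the product atom by atom. C11 has become a methylene end with two hydrogens, and C7 has become a saturated carbon with two hydrogens that still bears the trimethylsilyl group. The hydrogen count changes at these two carbons and at no other, so H11 has passed from one end of the chain to the other: the H11-C11 bond breaks and the H11-C7 bond forms. The chlorine stays on C5, and the carbon skeleton stays whole. The product again has three double bonds, now at C1-C5, C2-C3 and C8-C11, each one place along the chain from where it stood in the reactant. This makes the step a sigmatropic hydrogen shift across a conjugated triene, with every double bond of the chain taking part.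

Each number in a solvent rests on single points at the gas-phase geometries, in electronic energy at B3LYP-D3(BJ)/def2-SVP, and is set against the gas phase; the barrier is counted from the minimum at the reactant end of the path; up to 0.5 kcal/mol counts as about the same. For this shift the calculation finds a barrier of 16.7 kcal/mol in the gas phase. The conductor-like model lowers the barrier by 0.1 kcal/mol in acetonitrile and lowers it by 0.1 kcal/mol in toluene: both count as about the same as in the gas phase. SMD lowers the barrier by 0.2 kcal/mol in acetonitrile and lowers it by 0.1 kcal/mol in toluene: both count as about the same as in the gas phase. Which of the two continuum models is used, the conductor-like one or SMD, moves the barrier by no more than 0.5 kcal/mol for either solvent. By charge is meant the IAO charge. The named atoms are, as drawn, the seven chain carbons C7, C5, C1, C3, C2, C8 and C11 and the hydrogen H11, and at them the H11-C7 bond forms, the H11-C11 bond breaks, C11-C8, C2-C3 and C1-C5 each rise to a double bond, and C8-C2, C3-C1 and C5-C7 each drop to a single bond. Signs aside, the named atoms bear about as much charge at the transition state as at the reactant end of the path. Take 100 steps computed alike whose named atoms bear about as much charge, signs aside, at the transition state: acetonitrile in the conductor-like model lowers the barrier in 46 of them, leaves it about the same in 36 and raises it in 18; this step is among the 36 with about the same barrier; in SMD acetonitrile leaves this step's barrier about the same. With the geometries unchanged, a better level, ωB97M-V/def2-TZVP, gives this step a gas-phase barrier of 23.8 kcal/mol.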